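The question: how high is the barrier of this step, and what becomes of that figure when the kind of energy, the level of theory and the medium change?

In the structures `CS[c:5]1o[cH:3][cH:6][cH:9]1.Fc1cccc([CH:4]=[O:8])c1>>CS[C@@:5]12O[C@@H:3]([CH:6]=[CH:9]1)[O:8][C@H:4]2c1cccc(F)c1`, C5 of the five-membered ring carries the methylthio group and stands next to the ring oxygen. C3, bonded to the same oxygen, carries a hydrogen. C4 is the aldehyde carbon, double-bonded to O8 and bearing a phenyl ring with a meta fluorine. C5-C4 and C3-O8 are new bonds. C4-O8, C5-C9 and C6-C3 each drop to a single bond, and C9-C6 rises to a double bond. As drawn, from left to right, this step is a hetero-Diels-Alder reaction of a diene with a heterodienophile. The transition state is endo, and its reacting atoms form a ring of six atoms.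

The forecaster reasoned that the methylthio group on C5 should stabilize positive character at the transition state. It still judged uncatalysed carbonyl additions to be slow and expected a barrier to remain. For the overall energy, the forecaster reasoned that the ring would give up its special stabilization on the way to the product. It also thought that trading the strong carbonyl pi bond for two single bonds would bring a small gain. It expected the new acetal to give some stabilization back, and it concluded that the reaction would be slightly downhill.

What follows is electronic energy at ωB97M-V/def2-TZVP on geometries from B3LYP-D3(BJ)/def2-SVP in the gas phase, with each barrier counted from the separated molecules, wherever nothing else is named. The calculation gives a barrier of 23.9 kcal/mol above the separated molecules, in electronic energy at ωB97M-V/def2-TZVP//B3LYP-D3(BJ)/def2-SVP in the gas phase. On the height of the climb, the blind forecast of 27.0 kcal/mol for the barrier in electronic energy above the separated molecules at ωB97M-V/def2-TZVP//B3LYP-D3(BJ)/def2-SVP in the gas phase proved 3.1 kcal/mol too high.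

The first correction is zero-point energy, which yields a barrier of 25.1 kcal/mol above the separated molecules, in electronic energy with zero-point energy at ωB97M-V/def2-TZVP//B3LYP-D3(BJ)/def2-SVP in the gas phase. Enthalpy comes next, with a barrier of 24.4 kcal/mol above the separated molecules, in enthalpy at ωB97M-V/def2-TZVP//B3LYP-D3(BJ)/def2-SVP in the gas phase. The harmonic treatment of free energy yields a barrier of 39.1 kcal/mol above the separated molecules, in free energy (harmonic, 1 atm) at ωB97M-V/def2-TZVP//B3LYP-D3(BJ)/def2-SVP in the gas phase. A change of standard state leads to a barrier of 37.2 kcal/mol above the separated molecules, in free energy (harmonic, 1 M) at ωB97M-V/def2-TZVP//B3LYP-D3(BJ)/def2-SVP in the gas phase. The treatment of low modes after Grimme gives each vibration an entropy between that of a harmonic oscillator and that of a free rotor, closer to the rotor the softer the vibration, while zero-point energy and enthalpy stay harmonic. This treatment leads to a barrier of 38.0 kcal/mol above the separated molecules, in free energy (low modes after Grimme, 1 M) at ωB97M-V/def2-TZVP//B3LYP-D3(BJ)/def2-SVP in the gas phase.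

The level of theory comes next: keeping the structures of the saddle point and of the minima on both sides as B3LYP-D3(BJ)/def2-SVP gave them, the barrier in electronic energy above the separated molecules in the gas phase is 22.9 kcal/mol at B3LYP-D3(BJ)/def2-SVP, 27.0 kcal/mol at B3LYP-D3(BJ)/def2-TZVP, 24.0 kcal/mol at ωB97X-D/def2-SVP, 27.7 kcal/mol at ωB97X-D/def2-TZVP and 23.9 kcal/mol at ωB97M-V/def2-TZVP.

Solvent comes last, and for acetonitrile going from the gas phase to the SMD (solvation model based on density) continuum model of acetonitrile at B3LYP-D3(BJ)/def2-SVP, in electronic energy, moves the barrier, counted from the separated molecules, by 0.5 kcal/mol: the two values count as about the same. For toluene, going from the gas phase to the SMD (solvation model based on density) continuum model of toluene at B3LYP-D3(BJ)/def2-SVP, in electronic energy, moves the barrier, counted from the separated molecules, by 0.9 kcal/mol: the two values count as about the same.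

The path ends with a reaction energy that comes to 7.1 kcal/mol between the minima at the two ends of the path, in electronic energy at ωB97M-V/def2-TZVP//B3LYP-D3(BJ)/def2-SVP in the gas phase. The separate molecules give a reaction energy that comes to 2.5 kcal/mol between the separate, relaxed molecules of the two sides, in electronic energy at ωB97M-V/def2-TZVP//B3LYP-D3(BJ)/def2-SVP in the gas phase. On the energy of the whole step, the blind forecast of -3.0 kcal/mol for the reaction energy in electronic energy between the separate, relaxed molecules of the two sides at ωB97M-V/def2-TZVP//B3LYP-D3(BJ)/def2-SVP in the gas phase proved 5.5 kcal/mol too low.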